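`O=[S@@:1]1[O:6][CH2:4][CH:2]=[CH:9][C@H:7]1c1ccco1`

The ring in which the bonds change has six atoms: S1, O6, C4, C2, C9 and C7, joined in that order and closed by the bond from C7 back to S1. S1 also carries an oxygen outside the ring, C7 carries a furan ring, and C2 and C9 share the ring's double bond. C4 is a methylene group between C2 and O6. The whole step, with these labels, is `O=[S@@:1]1[O:6][CH2:4][CH:2]=[CH:9][C@H:7]1c1ccco1>>O=[S:1]=[O:6].c1coc(/[CH:7]=[CH:9]\[CH:2]=[CH2:4])c1`. As drawn, from left to right, this step is a retro-hetero-Diels-Alder loss of sulfur dioxide from a sultine to a diene.

Two ring bonds break in the drawing, C7-S1 and C4-O6. S1 leaves with both its oxygens, one of them O6, and O6-S1 rises to a double bond. The four carbons stay joined as a chain from C7 to C4, with the furan ring on C7. C7-C9 rises to a double bond, C2-C4 rises to a double bond, and C9-C2 drops to a single bond. The double bond of the ring thus gives way to two double bonds at the ends of the chain. What the drawing leaves open is where the transition state lies, how far the bond changes have come there and how high it stands.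

Two conventions hold for all that comes next. The level is B3LYP-D3(BJ)/def2-SVP in the gas phase and the energies are given in electronic energy, unless something else is named; a barrier is counted from the minimum at the reactant end of the path. Bond orders are Wiberg bond orders in the IAO basis. The path runs in one stage. At the transition state the reacting atoms form a ring of six atoms, and its shape is endo.

Where on this path does the transition state lie? The transition state comes at 53% of the stretch of the path in which the bonds change.

How far have the bond changes come there? Judged by how far the bond changes have come at the transition state, 56% on average (under 40% early, over 60% late), the transition state is central; the per cent of the stretch says where it lies on the way, which is another measure. The labels to look at in that structure are C7-S1 and C4-O6, the two bonds that break. 53% into the stretch of the path in which the bonds change, the electronic energy at B3LYP-D3(BJ)/def2-SVP in the gas phase stands at 21.1 kcal/mol above the minimum at the reactant end of the path; C7-S1 is 2.41 Å long (bond order 0.32), C4-O6 is 1.89 Å long (0.46).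

How high does the transition state stand? The calculation gives a barrier of 21.1 kcal/mol in electronic energy above the minimum at the reactant end of the path at B3LYP-D3(BJ)/def2-SVP in the gas phase. Beside it stands a barrier of 27.8 kcal/mol in electronic energy above the minimum at the reactant end of the path at ωB97M-V/def2-TZVP//B3LYP-D3(BJ)/def2-SVP in the gas phase.

Then look again at the pairs C7 and S1, C4 and O6, on the product side of the saddle point. 99% into the stretch of the path in which the bonds change, the electronic energy at B3LYP-D3(BJ)/def2-SVP in the gas phase stands at 10.8 kcal/mol above the minimum at the reactant end of the path; C7-S1 is 2.75 Å long (bond order 0.08), C4-O6 is 2.59 Å long (0.05). The point at 99% of that stretch is not the path's end: its energy stands 4.4 kcal/mol above the minimum at the product end of the path. The step as a whole carries a 6.4 kcal/mol reaction energy in electronic energy between the minima at the two ends of the path at B3LYP-D3(BJ)/def2-SVP in the gas phase.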